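`C[C@:8]1(c2cc(F)cc(F)c2)[CH:2]=[CH:4][O:9]1`

Start with C8: it carries a methyl group and a phenyl ring with two fluorine atoms, both meta to the ring carbon attached to C8. With O9 and C2 as its other two neighbours, C8 has four different substituents, and it is a stereocentre as drawn. Next to it, C2 and C4 each carry one hydrogen and no other group, and a double bond joins them. O9 bears no substituent of its own; it bridges C4 and C8. The reactant, with its labels, is `C[C@:8]1(c2cc(F)cc(F)c2)[CH:2]=[CH:4][O:9]1`. Reading round the ring gives C8, C2, C4, O9: a four-membered ring of three carbons and one oxygen.

The whole change, as drawn, is `C[C@:8]1(c2cc(F)cc(F)c2)[CH:2]=[CH:4][O:9]1>>C/[C:8](c1cc(F)cc(F)c1)=[CH:2]/[CH:4]=[O:9]`. O9-C8 breaks and the ring opens. O9-C4 rises to a double bond, C2-C8 rises to a double bond, and C4-C2 drops to a single bond. No atom enters or leaves, so reactant and product are isomers.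

The product is `C/[C:8](=[CH:2]/[CH:4]=[O:9])c1cc(F)cc(F)c1`, an open-chain unsaturated aldehyde. O9 is now the carbonyl oxygen, and C4 is the aldehyde carbon, still holding its hydrogen. C2 also keeps its hydrogen and links the aldehyde carbon to C8. C8 keeps the methyl group and the fluorinated ring, whose two fluorine atoms stay where they were. C8 is no longer a stereocentre, and the double bond now carries the stereochemistry: as drawn, the methyl group on C8 and C4 on C2 stand on opposite sides of it, which places the fluorinated ring on the same side as C4.

30 reactions that we have computed ourselves make up a card of this reaction's class: each, as drawn, a four-electron ring opening of a 2H-oxete, each with a path that joins its two ends; all of them are computed here along the path that forms the new stereogenic double bond in the (Z) form, and have an aryl or hetaryl group as their varied group. A barrier counts from the minimum at the reactant end of the path; all energies are electronic, at ωB97M-V/def2-TZVP//B3LYP-D3(BJ)/def2-SVP in the gas phase. Eight of ten barriers of the card lie between 26.4 kcal/mol and 31.3 kcal/mol; the median is 29.4 kcal/mol. How far such an estimate carries, the members show: left out in turn and given the median of the others, they are missed by 1.8 kcal/mol on the mean; for 53% of them the estimate lies within two kcal/mol. This reaction's own estimate, made without it, is 29.5 kcal/mol. Computed for this reaction itself, the barrier is 26.9 kcal/mol. That lies inside the span of the card's middle eight tenths. At 2.6 kcal/mol too high, the estimate's miss is larger than the card's mean error of 1.8 kcal/mol. At the saddle point, O9-C8 measures 2.04 Å to 2.08 Å in eight of ten of the card's reactions, 2.06 Å by the card's estimate and 2.07 Å in the calculation. As judged by how far its bonds have changed, the saddle point is central.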